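`C(Cn1c2c(OC)cc[cH:2][c:5]2[c:10]([cH:3]1)-[c:1]1[c:6]2[cH:7]cccc2cc[cH:4]1)CC`

A: The moving part is the bond C1-C10, the single link joining two aromatic systems, and everything else rides on it. `C(Cn1c2c(OC)cc[cH:2][c:5]2[c:10]([cH:3]1)-[c:1]1[c:6]2[cH:7]cccc2cc[cH:4]1)CC`

B: C10 belongs to an indole, in its pyrrole ring, and the nitrogen of that ring carries a butyl chain. A methoxy group sits on the benzene ring of the indole. C1 belongs to a naphthalene, at a ring carbon beside the fusion. The butyl chain and the methoxy group lie on the far side of the indole from C10.

A: What kind of step are we following?

B: The step is the passage of two linked aromatic rings through one plane.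

A: And where do the figures come from?

B: Behind coordinates and energies stands OrbMol v2, a neural network potential.

A: What stands on either side of the link?

B: Of the four atoms beside the axis, C6 belongs to a fused ring, C4 bears a hydrogen, C5 belongs to a fused ring and C3 bears a hydrogen. H7 sits on the carbon bonded to C6, and H2 on the carbon bonded to C5.

A: The drawing leaves several things open. Which atoms meet as the rings go through, and how far does the twist unwind?

B: At the top C6 faces C3 and C4 faces C5. The twist of one ring against the other reads 5° at the top, against about 50° at the outset and about 55° at the finish. The torsion C6-C1-C10-C5 is 172° at the top.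

A: Which hydrogens meet on each edge?

B: Where C6 passes C3, the nearest approach is H7···H3 at 1.71 Å. Where C4 passes C5, H4···H2 closes to 1.73 Å at the top.

A: Do the link and the angles at it respond along the way?

B: C1-C10 comes to 1.49 Å at the top, against 1.47 Å at the outset and 1.47 Å at the finish. The angle C4-C1-C10 is 119° at the outset, 118° at the top and 119° at the finish.

A: How far can we trust the method behind these geometries?

B: The potential imitates ωB97M-V/def2-TZVPD.

A: Then what does the passage cost, and where does it end up?

B: Gas-phase electronic energy is meant, counted from the starting form. The passage demands an 11.1 kcal/mol barrier. The path began from a single starting conformer. End minus start comes to 0.3 kcal/mol, and the two count as level.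

A: Did the path cover every way through the plane?

B: A second flat form, C6 beside C5, was left out.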